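Start with the two partners as drawn, and ask which groups sit on or next to the reacting atoms. In `COc1cccc[n:2]1` you find N2 in the ring, and the ring carbon beside it carries a methoxy group. The other partner, `[CH2:3]1[O:6][O:4]1`, is a ring of three atoms. In it the methylene carbon C3 is bonded to O4 and to O6, and those two oxygens are bonded to each other. Here is the step: `COc1cccc[n:2]1.[CH2:3]1[O:6][O:4]1>>COc1cccc[n+:2]1[O-:6].[CH2:3]=[O:4]`. The step drawn here, read from left to right, is an oxidation of a pyridine at nitrogen to its N-oxide by a dioxirane. Three bonds are marked in the drawing: N2-O6 forms, while O6-O4 and O6-C3 break. O4 stays on C3, and O4-C3 rises to a double bond in `C=O`. O6 ends on N2 in `COc1cccc[n+]1[O-]`.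

What would you predict from these structures alone? The forecaster pictured the nitrogen attacking O6 along the line of the weak oxygen-oxygen bond. It reasoned that O6-O4 would change ahead of N2-O6. The forecaster argued that O6-C3 should give way only after the oxygen-oxygen bond. It expected a path in two stages: the displacement, then the collapse of the leftover carbon-oxygen bond. The forecaster thought the dioxirane a strong oxygen donor and the pyridine nitrogen a decent nucleophile, and it expected a low barrier. It thought the methoxy group would change that barrier only modestly. The forecaster reasoned that a strongly downhill step should have an early transition state.

Now to the calculation, and to the path itself. Keep two conventions in mind. Here the level is B3LYP-D3(BJ)/def2-SVP in the gas phase, energies are told in electronic energy and a barrier is measured from the complex of the two partners, save where something else is named. The bond orders are of Wiberg's kind, in the IAO basis.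

Where does the transition state lie? The transition state lies at 36% of the stretch of the path in which the bonds change. How high is that saddle? The climb comes out as a 27.9 kcal/mol barrier at ωB97M-V/def2-TZVP//B3LYP-D3(BJ)/def2-SVP in the gas phase, in electronic energy, above the complex of the two partners. Along the path itself the calculation gives a 17.4 kcal/mol barrier at B3LYP-D3(BJ)/def2-SVP in the gas phase, in electronic energy, above the complex of the two partners. The blind forecast of 11.0 kcal/mol for the barrier in electronic energy above the complex of the two partners at B3LYP-D3(BJ)/def2-SVP in the gas phase proved 6.4 kcal/mol too low. Turning to its place on the path, the blind forecast that the transition state would be early holds: early or late is judged here by the bond orders: on average the three forming and breaking bonds have come 37% of their way at the transition state (early under 40%, late over 60%), which makes it early; the place on the way, in per cent of the stretch, is a second measure.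

Keep your eye on O6 and its neighbours N2, O4 and C3: at 52% of the stretch of the path in which the bonds change, the electronic energy at B3LYP-D3(BJ)/def2-SVP in the gas phase is 10.4 kcal/mol above the complex of the two partners, with N2-O6 at 1.55 Å (bond order 0.84), O6-O4 at 2.13 Å (0.19), O6-C3 at 1.58 Å (0.62). Do the bonds at O6 change together or one after the other? Along the path O6-C3 lags behind O6-O4. The blind forecast that the path would run in two stages does not hold: along the path the bonds change in one stage. For the pair O6-O4 and N2-O6, the forecast that O6-O4 would change before N2-O6 along the path stays open: the calculation does not settle it.

Now look at N2-O6 once more: at 97% of the stretch of the path in which the bonds change, the electronic energy at B3LYP-D3(BJ)/def2-SVP in the gas phase is 21.0 kcal/mol below the complex of the two partners, with N2-O6 at 1.28 Å (bond order 1.19), O6-O4 at 2.68 Å (0.05), O6-C3 at 2.20 Å (0.12). The path goes on beyond the point at 97% of that stretch: the energy there is still 6.2 kcal/mol above the minimum at the product end of the path. For the whole step the calculation finds a -27.2 kcal/mol reaction energy at B3LYP-D3(BJ)/def2-SVP in the gas phase, in electronic energy, between the minima at the two ends of the path. This step's reaction energy is better taken from ωB97M-V/def2-TZVP, which on the same geometries gives -20.0 kcal/mol.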